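What has to be made and broken in `c1cc(/[CH:4]=[CH:6]/[CH:2]=[CH:7]\[CH:9]=[CH2:1])ccn1>>c1cc([C@H:4]2[CH2:1][CH:9]=[CH:7][CH:2]=[CH:6]2)ccn1`, and what barrier does the step have?

The step drawn here, read from left to right, is a 6 pi electrocyclic ring closure.

The one bond to make is C1-C4, and no bond has to break outright. Every other change is a change of order among the five chain bonds that link those two atoms. The reactant is a pyridine ring carrying an open chain of six carbon atoms, a triene. The ring is joined to C4 through its carbon opposite the nitrogen, and the chain runs on through C6, C2, C7 and C9 to C1. As drawn, the double bonds are C4-C6, C2-C7 and C9-C1, and the single bonds C6-C2 and C7-C9 stand between them. C4-C6 is trans, with the pyridine ring and C2 on opposite sides. The central double bond, C2-C7, is cis, with C6 and C9 on the same side.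

The two ends of the chain carry different things. C1 is a methylene end, bearing two hydrogens, and C4 bears one hydrogen and the pyridine ring.

Across the step, C1-C9 drops to a single bond, and so do C7-C2 and C6-C4. C9-C7 rises to a double bond, and so does C2-C6. None of the bonds of the pyridine ring is among these changes.

New in the product is a six-membered carbon ring closed by C1-C4, with C1 as its methylene and C4 as a stereocentre that keeps its hydrogen and the pyridine ring.

Geometries from B3LYP-D3(BJ)/def2-SVP; on them electronic energies in the gas phase, barriers from the reactant at its lowest located minimum.

28.1 kcal/mol at B3LYP-D3(BJ)/def2-SVP, 28.7 kcal/mol at B3LYP-D3(BJ)/def2-TZVP: this step's barrier moves by +0.6 kcal/mol between the two.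

Its class, 171 steps computed alike, has a median of +0.6 kcal/mol for that change, with eight of ten from +0.1 kcal/mol to +1.0 kcal/mol: this step lies inside that span.

What to allow for on a next step of this class computed alike: 0.5 kcal/mol around the barrier at B3LYP-D3(BJ)/def2-SVP with the class's median added, as in eight of ten or more of these steps.

For this step the sum is 28.7 kcal/mol and the barrier at B3LYP-D3(BJ)/def2-TZVP 28.7 kcal/mol: 0.0 kcal/mol apart, within the allowance; taken as it is, the barrier at B3LYP-D3(BJ)/def2-SVP misses that at B3LYP-D3(BJ)/def2-TZVP by 0.6 kcal/mol; this step is itself among the 171 steps counted.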